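Student: How do I judge, from the drawing alone, what it costs to split this amino cyanohydrin into an enol and cyanamide?

Here is the problem. The reaction is `C[C@H:3]([NH2:1])[C@H:5](O)[C:9]#N>>C/[CH:3]=[CH:5]/O.N#[C:9][NH2:1]`. For the convention, the level is B3LYP-D3/TZVP in the gas phase and the energies are given in electronic energy, unless something else is named; a barrier is counted from the reactant as the data set optimised it on its own. The energies are the RGD1 data set's own, at B3LYP-D3/TZVP; the set assigned the saddle point to this reaction with a trained classifier and reports no path followed from it at a DFT level; bond orders and charges are ours, at B3LYP-D3(BJ)/def2-SVP on the data set's geometries. How high is the barrier of this step, and which of the two bonds N1-C9 and C5-C9 is further along at the transition state?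

Now the solution, beginning with the drawn structures. In the reactant `C[C@H:3]([NH2:1])[C@H:5](O)[C:9]#N` the amino nitrogen N1 sits on C3, and the neighbouring carbon C5 bears the hydroxyl group and the cyano carbon C9. In the products `C/[CH:3]=[CH:5]/O` and `N#[C:9][NH2:1]` the amino group is attached to the cyano carbon, and the two carbons are drawn with a double bond. So N1-C9 forms, C5-C9 breaks, C3-N1 breaks, and C5-C3 rises to a double bond. No hydrogen changes its place. The four reacting atoms N1, C3, C5 and C9 make a ring of four atoms at the saddle point.

What would one expect from that? The forecaster reasoned that a four-centre exchange of this kind should be costly and uneven among its bonds. It thought that two single bonds given up for one new bond and a pi bond would demand a great deal of energy. The forecaster argued that the hydroxyl group on C5 and the cyano group would ease this somewhat. For the geometry, the forecaster pictured the nitrogen lone pair attacking the cyano carbon, so that the new bond should be well developed though stretched. It reasoned that the bond from C5 to the cyano carbon should be stretched but not broken, since the hydroxyl group would let it release late.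

Take the height of the saddle point next. The calculation gives a barrier of 70.8 kcal/mol in electronic energy at B3LYP-D3/TZVP in the gas phase (above the reactant as the data set optimised it on its own). On the barrier: the blind forecast of 62.0 kcal/mol for the barrier in electronic energy at B3LYP-D3/TZVP in the gas phase (above the reactant as the data set optimised it on its own) lies 8.8 kcal/mol under the calculated value. For the two sides set against each other, the calculation gives a reaction energy of 19.5 kcal/mol in electronic energy at B3LYP-D3/TZVP in the gas phase (between the molecules of the two sides, each as the data set optimised it on its own). For the way back, the calculation gives a 51.4 kcal/mol reverse barrier in electronic energy at B3LYP-D3/TZVP in the gas phase (above the separate products, each as the data set optimised it on its own).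

Now the geometry of the four-atom ring. The calculation shows N1-C9 at 1.49 Å and C5-C9 at 1.63 Å and C3-N1 at 2.08 Å at the transition state. On the forming bond: the forecast of 1.92 Å for N1-C9 is 0.43 Å longer than the calculated value. On the bond from C5 to the cyano carbon: the forecast of 2.12 Å for C5-C9 is 0.49 Å longer than the calculated value.

Distances alone do not tell how far a bond has changed, and for that we turn to bond orders. As to what these mean, the charges are IAO charges and the bond orders are of Wiberg's kind, in the IAO basis, at B3LYP-D3(BJ)/def2-SVP on the data set's geometries. The calculation finds a bond order of 0.86 for N1-C9 at the transition state and a bond order of 0.74 for C5-C9. Expressed as shares of each bond's change: N1-C9 stands at 71% of its change in bond order, and C5-C9 stands at 27% of its change in bond order. The third bond of the ring gets its own share: C3-N1 stands at 57% of its change in bond order. The bond between the two carbons that are drawn double in the enol shows a bond order of 1.12 for C5-C3. On the position of the saddle point between the two sides: this is a central transition state.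

The answer: a barrier of 70.8 kcal/mol in electronic energy at B3LYP-D3/TZVP in the gas phase (above the reactant as the data set optimised it on its own); N1-C9 further along than C5-C9 at the transition state.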